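`C=[CH:5][C:2](=[O:8])[NH:1]C`

As drawn, C2 carries three groups: O8 through a double bond, N1, and C5, the inner carbon of a vinyl group. N1 bears a methyl group and one hydrogen besides. Take nothing further on trust until the two sides are compared: `C=[CH:5][C:2](=[O:8])[NH:1]C>>[O+:8]#[C-:2].C=[CH:5][NH:1]C`. What must change? N1-C5 forms, C2-C5 breaks, and N1-C2 breaks. C2 leaves with O8 as carbon monoxide, and the vinyl group ends up on N1, with the methyl group and the hydrogen still in place.

What should such a step cost? The forecaster reasoned that nothing here would make it easy. It expected the lone pair on N1 to be delocalised onto the carbonyl, which would leave N1-C2 strong. It argued that N1 would be a poor acceptor for the incoming carbon. The forecaster guessed a barrier typical of thermal extrusions from carbonyl compounds. The forecaster judged that the step would be clearly uphill, so the transition state should sit late with carbon monoxide almost formed. The forecaster expected C2-C5 to lengthen first as the vinyl group began to bridge. N1-C5 should close only once the group had moved appreciably. The forecaster expected N1-C2 cleavage and the loss of carbon monoxide to come after that migration, which would divide the path into two stages.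

Now to the calculation, where energies are given in electronic energy at B3LYP-D3(BJ)/def2-SVP in the gas phase, unless something else is named, and a barrier is counted from the minimum at the reactant end of the path. Throughout, by bond order is meant the Wiberg bond order in the IAO basis, by charge the IAO charge.

How far does N1 stand from C5? At 26% of the stretch of the path in which the bonds change the electronic energy at B3LYP-D3(BJ)/def2-SVP in the gas phase is 61.9 kcal/mol above the minimum at the reactant end of the path, with N1-C5 at 1.97 Å (bond order 0.14), C2-C5 at 1.54 Å (0.95), N1-C2 at 1.43 Å (1.05).

Where does the transition state lie? The transition state lies at 50% of the stretch of the path in which the bonds change.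

How high is that saddle point? The calculation gives a barrier of 98.3 kcal/mol in electronic energy above the minimum at the reactant end of the path at ωB97M-V/def2-TZVP//B3LYP-D3(BJ)/def2-SVP in the gas phase. Next comes a barrier of 96.6 kcal/mol in electronic energy above the minimum at the reactant end of the path at B3LYP-D3(BJ)/def2-SVP in the gas phase. The blind forecast of 78.0 kcal/mol for the barrier in electronic energy above the minimum at the reactant end of the path at B3LYP-D3(BJ)/def2-SVP in the gas phase lies 18.6 kcal/mol under the calculated value.

As for where the bonds stand there, the blind forecast that the transition state would be late does not hold: the three forming and breaking bonds have made 43% of their change in bond order at the transition state, on average: by that measure (under 40% early, over 60% late) it is central; where it lies on the way, in per cent of the stretch, is another measure.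

Which of N1-C5 and C2-C5 has moved further at that point? At the transition state, N1-C5 is further along than C2-C5. On their sequence, the blind forecast that C2-C5 would change before N1-C5 along the path has the numbers leaning against it: they put N1-C5 ahead, though not by enough on every measure for a firm call. The forecast that the path would run in two stages does not hold: along the path the bonds change in one stage.

What remains of C2-C5 and N1-C2 on the way down? At 99% of the stretch of the path in which the bonds change the electronic energy at B3LYP-D3(BJ)/def2-SVP in the gas phase is 33.5 kcal/mol above the minimum at the reactant end of the path, with N1-C5 at 1.39 Å (bond order 1.11), C2-C5 at 2.49 Å (0.03), N1-C2 at 2.31 Å (0.13). At 99% of that stretch the path is not yet at its end: the energy there lies 9.0 kcal/mol above the minimum at the product end of the path. The whole step carries a reaction energy of 24.5 kcal/mol in electronic energy between the minima at the two ends of the path at B3LYP-D3(BJ)/def2-SVP in the gas phase.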